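`CC(C)[C@@H]1[C@@H]([N+](=O)[O-])[C@H:9]2[C:3](=O)[O:7][C@@H:4]1[CH:1]=[CH:2]2`

Look at what sits around the reacting atoms. C9 and C4 are the two bridgeheads of a bicyclic lactone. C9 carries the carbonyl carbon C3, and C4 carries the ring oxygen O7. The carbon next to C9 bears the nitro group, and the carbon next to C4 bears the isopropyl group. The alkene carbons C1 and C2 span the two bridgeheads on the other side. Now write the step out: `CC(C)[C@@H]1[C@@H]([N+](=O)[O-])[C@H:9]2[C:3](=O)[O:7][C@@H:4]1[CH:1]=[CH:2]2>>O=[C:3]=[O:7].CC(C)[C@@H]1[C@@H]([N+](=O)[O-])[CH:9]=[CH:2][CH:1]=[CH:4]1`.

As drawn, from left to right, this step is a retro-Diels-Alder loss of carbon dioxide from the bicyclic adduct of a 2-pyrone and an alkene.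

What has to change? C9-C3 and C4-O7 break, and carbon dioxide leaves. C2-C1 drops to a single bond, while C9-C2 and C1-C4 each rise to a double bond. O7-C3 rises to a double bond too.

What should all that cost? The forecaster pictured one concerted motion of six electrons. The forecaster reasoned that the nitro group would stabilise C9 as C9-C3 lengthened, and that this would lower the barrier a little. It expected the isopropyl group to help both the barrier and the overall energy as the ring flattened. The forecaster judged that the new conjugated diene and the stability of carbon dioxide should make the step downhill in electronic energy. It reasoned that the sacrifice of two single bonds would temper that gain. From this it guessed one value for the barrier and one for the reaction energy.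

So how high is the barrier? The level is ωB97M-V/def2-TZVP//B3LYP-D3(BJ)/def2-SVP in the gas phase and the energies are given in electronic energy, unless something else is named; a barrier is counted from the reactant at its lowest located minimum. For the saddle point of this step, the calculation places a 39.4 kcal/mol barrier in electronic energy above the reactant at its lowest located minimum at ωB97M-V/def2-TZVP//B3LYP-D3(BJ)/def2-SVP in the gas phase. The blind forecast of 31.0 kcal/mol for the barrier in electronic energy above the reactant at its lowest located minimum at ωB97M-V/def2-TZVP//B3LYP-D3(BJ)/def2-SVP in the gas phase came out 8.4 kcal/mol too low.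

Can you call any other number the barrier? You can, so start from the bare electronic energy and go one kind of energy at a time. With the zero-point term, you arrive at a 36.8 kcal/mol barrier in electronic energy with zero-point energy above the reactant at its lowest located minimum at ωB97M-V/def2-TZVP//B3LYP-D3(BJ)/def2-SVP in the gas phase. The enthalpy of activation is the enthalpy difference between the saddle point and the reactant, with thermal energy and pressure-volume work included. That climb comes out as a 37.2 kcal/mol barrier in enthalpy above the reactant at its lowest located minimum at ωB97M-V/def2-TZVP//B3LYP-D3(BJ)/def2-SVP in the gas phase. Free energy with harmonic modes brings you to a 36.5 kcal/mol barrier in free energy (harmonic, 1 atm) above the reactant at its lowest located minimum at ωB97M-V/def2-TZVP//B3LYP-D3(BJ)/def2-SVP in the gas phase. Treating the low modes after Grimme gives a 36.5 kcal/mol barrier in free energy (low modes after Grimme, 1 atm) above the reactant at its lowest located minimum at ωB97M-V/def2-TZVP//B3LYP-D3(BJ)/def2-SVP in the gas phase. The change of standard state then leaves you with a 36.5 kcal/mol barrier in free energy (low modes after Grimme, 1 M) above the reactant at its lowest located minimum at ωB97M-V/def2-TZVP//B3LYP-D3(BJ)/def2-SVP in the gas phase.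

Where does the step lead? The path has a reaction energy in electronic energy between the minima at the two ends of the path at B3LYP-D3(BJ)/def2-SVP in the gas phase that comes to -11.4 kcal/mol. The step shows a reaction energy in electronic energy between the minima at the two ends of the path at ωB97M-V/def2-TZVP//B3LYP-D3(BJ)/def2-SVP in the gas phase that comes to -7.9 kcal/mol. The products give a reaction energy in electronic energy between the separate, relaxed molecules of the two sides at ωB97M-V/def2-TZVP//B3LYP-D3(BJ)/def2-SVP in the gas phase that comes to -2.6 kcal/mol. The blind forecast of -14.0 kcal/mol for the reaction energy in electronic energy between the separate, relaxed molecules of the two sides at ωB97M-V/def2-TZVP//B3LYP-D3(BJ)/def2-SVP in the gas phase came out 11.4 kcal/mol too low.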